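`CC(=O)[CH2:2][C@@H:8](C(F)(F)F)[O:7][C:4](C)=[O:1]>>CC(=O)/[CH:2]=[CH:8]\C(F)(F)F.C[C:4](=[O:7])[OH:1]`

`CC(=O)[CH2:2][C@H:8](c1ccccc1)[O:7][C:4](C)=[O:1]>>CC(=O)/[CH:2]=[CH:8]\c1ccccc1.C[C:4](=[O:7])[OH:1]`

The pair shown is made of two reactions of a single class: each time, from left to right as drawn, an ester pyrolysis (syn elimination of an acid from a carboxylic or carbonic ester).

Both left-hand sides share one framework: a single molecule, a methyl ketone whose acetyl group stands on the methylene carbon C2. C2 is bonded to C8, and C8 carries an acetate ester through O7. In that ester C4 is the carbonyl carbon and O1 the carbonyl oxygen. H2 is one of the two hydrogens on C2. Each right-hand side holds two molecules, an enone and acetic acid. The H2-O1 bond is new on the right-hand side, and the H2-C2 and C8-O7 bonds are gone from it. C2-C8 rises to a double bond. O7-C4 rises to a double bond as well, and C4-O1 drops to a single bond, so O7 is the carbonyl oxygen of the acid and O1 its hydroxyl oxygen, bearing H2. The one group that is changed is the substituent on C8: a trifluoromethyl group in the trifluoromethyl member, a phenyl group in the phenyl member. On the left-hand side this group sits directly on C8, an atom whose bonds change, beside O7 and next to C2. On the right-hand side it sits on C8 again, at one end of the C2-C8 double bond of the enone, and the acid carries no part of it.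

Gas phase and electronic energy are common to the four reaction energies; either member's reaction energy is a difference between the separate, relaxed molecules of the two sides: right-hand side less left-hand side; reactants and products keep the structures optimised at B3LYP-D3(BJ)/def2-SVP, at whichever level their energy is computed; which member has the lower, that is the more negative, reaction energy is said only for differences above 1.0 kcal/mol. Taken at B3LYP/def2-SVP, the reaction energy is 21.6 kcal/mol in the trifluoromethyl member's case and 9.9 kcal/mol in the phenyl member's; the phenyl member's reaction energy is the lower of the two, by 11.7 kcal/mol. At B3LYP-D3(BJ)/def2-SVP the trifluoromethyl member shows a reaction energy of 25.8 kcal/mol, the phenyl member one of 17.2 kcal/mol: the phenyl member is lower in reaction energy by 8.6 kcal/mol. The phenyl member's reaction energy less the trifluoromethyl member's equals the energy of an exchange on paper, in which the phenyl member's reaction runs forwards and the trifluoromethyl member's backwards. The step from B3LYP/def2-SVP to B3LYP-D3(BJ)/def2-SVP changes the reaction energy of the trifluoromethyl member by +4.2 kcal/mol and that of the phenyl member by +7.3 kcal/mol; with its sign, the difference is -11.7 kcal/mol before and -8.6 kcal/mol after the change, 3.1 kcal/mol apart. From 220 reactions of this class 204 pairs were formed and counted: 0.4 kcal/mol is the median size of a difference's change, 4.7 kcal/mol that of a reaction energy's shift; in eight pairs out of ten the change is 1.3 kcal/mol or less; of 129 pairs with a lower member at B3LYP/def2-SVP, that member is still the lower at B3LYP-D3(BJ)/def2-SVP in 117, the other one in none, and the call is too close in 12; the pairs counted for the class include this pair. For one more pair from the class, no correction is applied: the difference at B3LYP/def2-SVP is taken over at B3LYP-D3(BJ)/def2-SVP, and eight times out of ten that misses by 1.3 kcal/mol or less; of the 129 ranked pairs the ranking survives in 117; one reaction energy alone shifts by 4.7 kcal/mol in the median, at least double the 0.4 kcal/mol of a difference; the 1.3 kcal/mol reflects how the differences scatter, not how accurate either level is. The rule, applied to this pair, misses by 3.1 kcal/mol, outside the 1.3 kcal/mol allowed; the ranking is the same both times: the phenyl member lies lower at B3LYP/def2-SVP and at B3LYP-D3(BJ)/def2-SVP.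

How often such an estimate holds was counted on some computed cases of the class; for further cases it may hold less often.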